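Look at the drawing with me: `C[CH:2]=[N+:8]=[N-:4].C[C:5]1=[CH:9]C1>>C[C@H:2]1[N:8]=[N:4][C@H:9]2C[C@@:5]12C`. What sits on the reacting atoms? On the left you see C2 carrying a methyl group and one hydrogen, bonded to N8, which bears a formal plus charge, and N8 is bonded in turn to N4, which bears a formal minus charge. In the other molecule, C5 carries a methyl group, C9 carries one hydrogen, and a methylene carbon completes the three-membered ring with these two atoms.

The step drawn here, read from left to right, is a 1,3-dipolar cycloaddition of a diazo compound to an alkene.

Which bonds are new on the right? You find two: C2-C5 forms and N4-C9 forms. And the double bonds at the carbons? C2-N8 drops to a single bond, and C5-C9 drops to a single bond. The product is one bicyclic molecule, in which a five-membered ring of C2, N8, N4, C9 and C5 shares an edge with the three-membered ring. It carries no formal charges. You can count four carbon neighbours on C5.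

Each reaction energy is taken between the separate, relaxed molecules of the two sides; both levels are run on one set of geometries, from B3LYP-D3(BJ)/def2-SVP; electronic energies in the gas phase are used throughout. At M06-2X/def2-TZVP this step's reaction energy is -59.6 kcal/mol; at ωB97M-V/def2-TZVP it is -64.4 kcal/mol, a shift of -4.8 kcal/mol. For this class (719 counted steps), the shift has its median at -4.3 kcal/mol; -4.9 kcal/mol to -3.6 kcal/mol holds eight of ten; this step is among those counted and lies inside that span. Given a further step of the class, its reaction energy at M06-2X/def2-TZVP less 4.3 kcal/mol stands for the one at ωB97M-V/def2-TZVP, usually to within 0.7 kcal/mol (how far that span reaches from its median); the margin tells how well the one level can stand in for the other in this class, not how accurate either is. For this step the rule yields -59.6 kcal/mol less 4.3 kcal/mol, that is -63.9 kcal/mol; the value computed at ωB97M-V/def2-TZVP is -64.4 kcal/mol, a gap of 0.5 kcal/mol, inside the margin.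

How often such an estimate holds was counted on some computed cases of the class; for further cases it may hold less often.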